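`C[C:1]#[N+:2][O-:4].C[C:8](c1ncco1)=[O:9]`

A methyl group sits on C1 of the nitrile oxide `C[C:1]#[N+:2][O-:4]`; C1 is triple-bonded to N2, which carries a positive formal charge and is bonded to the negatively charged O4. The ketone `C[C:8](c1ncco1)=[O:9]` has a methyl group and an oxazole ring on its carbonyl carbon C8, which is double-bonded to O9. The oxazole ring is joined to C8 through the ring carbon that stands between the ring nitrogen and the ring oxygen. As drawn, the reaction is `C[C:1]#[N+:2][O-:4].C[C:8](c1ncco1)=[O:9]>>C[C:1]1=[N:2][O:4][C@@:8](C)(c2ncco2)[O:9]1`.

The step drawn here, read from left to right, is a 1,3-dipolar cycloaddition of a nitrile oxide to a carbonyl group.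

Two bonds form: C1-O9 forms between the nitrile oxide carbon and the carbonyl oxygen, and O4-C8 forms between the nitrile oxide oxygen and the carbonyl carbon. C1-N2 drops to a double bond, and O9-C8 drops to a single bond. The formal charges on N2 and O4 are gone in the product, where C1, N2, O4, C8 and O9 make up a five-membered ring. In the product, C8 carries four different groups: O4, O9, the methyl group and the oxazole ring.

Each barrier stands above the separated molecules; barriers are told in electronic energy, at B3LYP-D3(BJ)/def2-SVP; no structure was relaxed in a solvent model: each such model acts on the gas-phase geometries as they are. For this step a barrier of 8.8 kcal/mol in the gas phase stands beside one of 11.9 kcal/mol in a conductor-like polarizable continuum model of acetonitrile; that makes a shift of +3.1 kcal/mol. With 72 steps of this class counted, the median of the shifts is +2.8 kcal/mol, and +2.3 kcal/mol to +3.5 kcal/mol is the span of eight in ten; this step is one of the counted; it lies within that span. Turning to a further step of this class, add 2.8 kcal/mol to the value in the gas phase, and the result estimates that step's barrier in the conductor-like model of acetonitrile, plus or minus 0.7 kcal/mol, the span's greatest distance from the median; the margin takes up the spread of the shift: how near a continuum model comes to a real solvent is another matter. Worked through for this step, 8.8 kcal/mol plus 2.8 kcal/mol equals 11.6 kcal/mol, and the calculation in the conductor-like model of acetonitrile has 11.9 kcal/mol, and that leaves 0.3 kcal/mol, inside the margin; without the 2.8 kcal/mol of the rule the gap is 3.1 kcal/mol.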